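The bonds that form and break come first, read from the step itself: `[Pd:3]([Cl:4])(<-[P:6](C(C)(C)C)(c1ccccc1-c1ccccc1)C(C)(C)C)[CH2:1][CH2:5]c1c(cccc1)NC(c1cc(on1)C(C)C)=O>>[PdH:3]<-1([Cl:4])(<-[CH:5](=[CH2:1]1)c1ccccc1NC(=O)c1noc(c1)C(C)C)<-[P:6](c1c(-c2ccccc2)cccc1)(C(C)(C)C)C(C)(C)C`. By the drawing, Pd3-H5 forms, and C5-H5 breaks; C5 joins Pd3 as part of the bound alkene. The step is a beta-hydride elimination at palladium. Arrows in the drawing mark ligand atoms that lend electrons to the metal, and neighbouring carbons with arrows are held side-on as one unit. A neural network potential named OrbMol v2 supplied energies and structures. The ligands of Pd3 at the start include a biphenylyl di-tert-butylphosphine and chloride. Pd3-C1 is the alkyl bond of the start, and C1 runs on to C5, which bears H5 and an aryl ring. That ring holds, on the carbon beside the one joined to C5, an amide nitrogen, and the amide carbonyl leads to a five-membered ring of oxygen and nitrogen with an isopropyl group. It is not drawn, but at the start H5 and C5 are already held by Pd3, an agostic contact. At the start C1 stands across Pd3 from P6, at the end the former H5 from Cl4; rearranged forms were left out.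

The forecaster was given the drawing, the type of step and a note on the start, and no number. It reasoned that the C5-H5 bond already leaned into the open site on Pd3, that the metal had already paid for bringing it near, and that only a small barrier remained for finishing the transfer. It placed chloride opposite the incoming hydrogen, a weak opposing ligand that let a strong palladium-hydrogen bond form, and it put the alkene end opposite the phosphine, where the hold was only modest. It therefore took the product for a crowded hydride-alkene complex, roughly neutral to uphill. It judged that the aryl ring on C5 weakened C5-H5 by conjugating with the developing double bond, that the amide arm stayed too remote to count for much, and that the tert-butyl groups favoured a compact geometry while adding some strain as the alkene rotated into place. With a somewhat uphill step it looked for a late saddle, with Pd3-H5 almost at its final hydride length and C5-H5 well stretched, the hydrogen mostly transferred.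

OrbMol v2 approximates ωB97M-V/def2-TZVPD; a small network trained at this level on similar steps corrected the electronic energies. Electronic energies hold no zero-point energy, while a hydrogen moves in this step. What does the step cost? The scale is gas-phase electronic energy, from the starting form. The calculated path opens with a climb of 2.7 kcal/mol to the saddle point. One initial conformer underlies the barrier. For the barrier the forecast was 6.5 kcal/mol, 3.8 kcal/mol too high. End minus start is -0.2 kcal/mol, too little to call one the lower. In one direction, forward or back, the barrier is near the error of the method.

What do the bonds at the centre of the step do, and how did the forecast fare on them? C5-H5 passes from 1.19 Å in the first minimum to 1.65 Å at the saddle. For C5-H5 at the saddle point the forecast was 1.55 Å, 0.10 Å too short. Pd3-H5 is 1.55 Å in the transition state and 1.50 Å in the second minimum. On Pd3-H5 at the saddle point the forecaster said 1.59 Å, which is 0.04 Å too long. The other bonds around the metal complete the answer. Pd3-C5 is 2.35 Å in the first minimum and 2.29 Å at the saddle. Pd3-C1 passes from 2.00 Å through 2.11 Å at the saddle point to 2.30 Å. Pd3-P6 goes from 2.42 Å through 2.35 Å at the saddle point to 2.29 Å. Pd3-Cl4 is 2.35 Å in the first minimum, 2.41 Å at the transition state and 2.44 Å in the second minimum. At the saddle point C1-C5 reads 1.40 Å; it is 1.48 Å in the first minimum and 1.36 Å in the second minimum. Only this step of the cycle was calculated.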